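Question: for the cycloaddition `Cl[c:5]1o[cH:8][cH:1][cH:3]1.O=C1C=CC(=O)[CH:7]=[C:2]1F>>O=C1C=CC(=O)[C@H:7]2[C@@:5]3(Cl)O[C@H:8]([CH:1]=[CH:3]3)[C@@:2]12F`, how does the computed barrier differ among the levels of theory applied to it?

Answer. Start with the groups on the reacting atoms. In the furan `Cl[c:5]1o[cH:8][cH:1][cH:3]1` the chlorine sits on C5, which is bonded to the ring oxygen; C8, the other carbon next to that oxygen, bears a hydrogen, as do C1 and C3. In the quinone `O=C1C=CC(=O)[CH:7]=[C:2]1F` the fluorine sits on C2, C7 bears a hydrogen, and each of these two carbons is bonded to a carbonyl carbon. The product `O=C1C=CC(=O)[C@H:7]2[C@@:5]3(Cl)O[C@H:8]([CH:1]=[CH:3]3)[C@@:2]12F` tells which bonds must change. C5-C7 forms and C8-C2 forms. C5-C3 drops to a single bond, C1-C8 drops to a single bond and C7-C2 drops to a single bond, while C3-C1 rises to a double bond. The chlorine-bearing carbon is thus joined to the hydrogen-bearing carbon of the quinone, and the fluorine-bearing carbon to C8. At the saddle point the reacting atoms form a ring of six atoms, and its shape is exo.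

The saddle point and the minima on both sides were optimised at B3LYP-D3(BJ)/def2-SVP; every other level is a single point on those structures. How high is the barrier, and what does each change of level do to it? As a convention, energies are given in electronic energy at B3LYP-D3(BJ)/def2-SVP in the gas phase, unless something else is named, and a barrier is counted from the separated molecules.

The shifts come before the barriers. Within the level of the geometries the dispersion term can be taken apart: at B3LYP-D3(BJ)/def2-SVP, in electronic energy, the D3(BJ) dispersion term lowers the barrier, counted from the separated molecules, by 10.8 kcal/mol. For the next level, in electronic energy in the gas phase, the change from B3LYP-D3(BJ)/def2-SVP to PBE0-D3(BJ)/def2-TZVP//B3LYP-D3(BJ)/def2-SVP moves the barrier, counted from the separated molecules, by 0.3 kcal/mol, which counts as about the same. For the remaining level, in electronic energy in the gas phase, the change from B3LYP-D3(BJ)/def2-SVP to ωB97X-D/def2-SVP//B3LYP-D3(BJ)/def2-SVP raises the barrier, counted from the separated molecules, by 2.3 kcal/mol.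

Now the barriers themselves. At the level of the geometries the calculation finds a 14.3 kcal/mol barrier in electronic energy above the separated molecules at B3LYP-D3(BJ)/def2-SVP in the gas phase. With the dispersion term left out, the result is a 25.2 kcal/mol barrier in electronic energy above the separated molecules at B3LYP/def2-SVP//B3LYP-D3(BJ)/def2-SVP in the gas phase. The third level yields a 14.7 kcal/mol barrier in electronic energy above the separated molecules at PBE0-D3(BJ)/def2-TZVP//B3LYP-D3(BJ)/def2-SVP in the gas phase. The fourth level has a 16.7 kcal/mol barrier in electronic energy above the separated molecules at ωB97X-D/def2-SVP//B3LYP-D3(BJ)/def2-SVP in the gas phase.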